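Exam question: trace the step `CC(=O)c1cccc([C:3]#[N+:4][S-:5])c1.Cl[C:6]#[CH:7]>>CC(=O)c1cccc(-[c:3]2[n:4][s:5][cH:7][c:6]2Cl)c1` along its path from the reactant end to the product end, and state where the transition state lies, how high the barrier stands and how far the bond changes have come there.

Two bonds have to be made, C3-C6 and S5-C7, and none has to be broken. C3-N4 and C6-C7, both drawn triple in the reactants, stand as links of the new ring in the product. In the first reactant the chain C3, N4, S5 carries a formal plus charge on N4 and a formal minus charge on S5. C3 also bears a benzene ring, and an acetyl group stands meta to C3 on that ring. In the second reactant C6 bears the chlorine and C7 the hydrogen. The new bonds join the two ends of the chain to the two alkyne carbons: C3 goes to the chlorine-bearing C6, and S5 goes to the hydrogen-bearing C7. The product holds a five-membered ring of one nitrogen, one sulfur and three carbons, with the chlorine and the benzene ring on neighbouring ring carbons. The acetyl group is drawn alike on both sides of the reaction.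

As drawn, from left to right, this step is a 1,3-dipolar cycloaddition of a nitrile sulfide to an alkyne.

Energies and bond orders come next, under two conventions. The level is B3LYP-D3(BJ)/def2-SVP in the gas phase and the energies are given in electronic energy, unless something else is named; a barrier is counted from the complex of the two partners. By bond order is meant the Wiberg bond order in the IAO basis.

Where does the transition state lie? The transition state comes at 23% of the stretch of the path in which the bonds change. The atoms to watch are C3 with C6 and S5 with C7: at 23% of the stretch of the path in which the bonds change the electronic energy at B3LYP-D3(BJ)/def2-SVP in the gas phase is 16.1 kcal/mol above the complex of the two partners, with C3-C6 at 2.39 Å (bond order 0.21), S5-C7 at 2.67 Å (0.25).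

How high is the barrier? The climb comes out as a barrier in electronic energy above the complex of the two partners at B3LYP-D3(BJ)/def2-SVP in the gas phase that comes to 16.1 kcal/mol. Beside it stands a barrier in electronic energy above the complex of the two partners at ωB97M-V/def2-TZVP//B3LYP-D3(BJ)/def2-SVP in the gas phase that comes to 18.2 kcal/mol.

How far have the bond changes come at the transition state? Judged by how far the bond changes have come, the transition state is early. The path has a single stage.

Once the energy has passed the top, where do C3-C6 and S5-C7 stand? At 76% of the stretch of the path in which the bonds change the electronic energy at B3LYP-D3(BJ)/def2-SVP in the gas phase is 38.6 kcal/mol below the complex of the two partners, with C3-C6 at 1.59 Å (bond order 1.02), S5-C7 at 2.18 Å (0.93).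

The point at 76% of that stretch is not the path's end: its energy stands 37.9 kcal/mol above the minimum at the product end of the path. The calculation gives a reaction energy of -76.5 kcal/mol in electronic energy between the minima at the two ends of the path at B3LYP-D3(BJ)/def2-SVP in the gas phase. This step's reaction energy is better taken from ωB97M-V/def2-TZVP, which on the same geometries gives -85.2 kcal/mol.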